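Exam question: trace the bonds that change in the step below and state how high its barrier is. How long are the forming and the breaking bond at the transition state, and how high does that transition state stand?

The step as drawn is `c1(O)ccc([C@@H]2[CH:1]=[C:6](C=C(/C=C/c3ccc(O)cc3)C[C@H]2c2cc(O)cc(O)c2)[O:8][CH2:7][CH:4]=[CH2:5])cc1>>c1c(ccc(/C=C/C2=C[C:6](=[O:8])[C@@H:1]([C@@H](c3ccc(cc3)O)[C@@H](C2)c2cc(cc(O)c2)O)[CH2:5][CH:4]=[CH2:7])c1)O`. This is the Claisen rearrangement of an allyl enol ether.

The reactant has a seven-membered carbon ring. Ring atom C6 bears O8 and has a double bond to C1, and O8 carries the allyl chain C7, C4, C5, with its double bond between C4 and C5. C1 bears one hydrogen. The ring carbon next to C1 bears a hydroxyphenyl group, and its neighbour bears a dihydroxyphenyl group. The other ring double bond lies one carbon away from C6, and it carries a hydroxystyryl group.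

In the product, O8 is a carbonyl oxygen on C6, and C1 bears the allyl chain through C5. C5-C1 forms and C7-O8 breaks. O8-C6 rises to a double bond, and C6-C1 becomes single. In the chain, C4-C7 becomes a double bond and C5-C4 turns into a single bond.

What separates these atoms at the saddle point? The optimised structure has C5-C1 measuring 2.15 Å and C7-O8 at 1.82 Å at the saddle point. For comparison, the calculation finds C7-O8 of length 1.43 Å at the reactant end of the path and C5-C1 at 1.54 Å at the product end.

How far has each bond changed in that structure? The Wiberg bond orders come from GFN2-xTB. The two bonds of the drawn exchange show a C5-C1 bond order of 0.37 at the saddle and a C7-O8 bond order of 0.53. The allyl chain shows a C4-C7 bond order of 1.33 and a C5-C4 bond order of 1.53. The ring shows an O8-C6 bond order of 1.30 and a C6-C1 bond order of 1.39.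

How high is this saddle point, and where does the step finish? Barriers start from the reactant-side minimum, as gas-phase electronic energy, if nothing else is said. The neural network potential OrbMol v2 produced the energies and structures. The calculation finds a 30.4 kcal/mol barrier. The step as a whole comes with a -17.4 kcal/mol reaction energy, between the two end minima. One initial conformer underlies the barrier. The potential stands in for ωB97M-V in def2-TZVPD. A correction fitted to DFT on like steps lowered the energy of the saddle point by three tenths of a kcal/mol.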